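`C[Si](C)(C)C[C:4]1=[CH:8][CH2:3][N:9]=[N:6][C@H:2]1C>>C[Si](C)(C)C/[C:4](=[CH:2]/C)[CH:8]=[CH2:3].[N:6]#[N:9]`

`C[C@@H:2]1[N:6]=[N:9][CH2:3][CH:8]=[C:4]1C1CC1>>C/[CH:2]=[C:4](/C1CC1)[CH:8]=[CH2:3].[N:6]#[N:9]`

Each of the two reactions drawn here, read from left to right, is a retro-Diels-Alder loss of dinitrogen from a 3,6-dihydropyridazine to a diene.

The (trimethylsilyl)methyl member and the cyclopropyl member share one skeleton, a six-membered ring with two adjacent nitrogens. The atom labels are the same in both. N6 and N9 are the nitrogens, joined by a double bond. N6 is attached to C2, a ring carbon that carries a methyl group and a hydrogen. N9 is attached to C3, a ring methylene. C3 is bonded to C8, C8 is double-bonded to C4, and C4 closes the ring to C2.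

In both reactions two bonds break, C2-N6 and C3-N9, and the ring opens. C2-C4 rises to a double bond, and so does C8-C3. C4-C8 drops to a single bond. N9-N6 rises to a triple bond.

The one change between the members is the group on C4: a (trimethylsilyl)methyl group, attached through its methylene carbon, in one, and a cyclopropyl ring in the other. C4 has no bond to nitrogen; it sits next to C2, which has one to lose.

One product is dinitrogen, made of N6 and N9. The other is an open-chain diene running C3, C8, C4, C2, with the methyl group on C2 and the varied group on C4.

Both levels use one set of geometries, optimised at B3LYP-D3(BJ)/def2-SVP; at 1.0 kcal/mol or less a gap counts as too close to call; electronic energy and the gas phase apply to every barrier here; either member's barrier starts from the reactant at its lowest located minimum.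

At B3LYP-D3(BJ)/def2-SVP, the (trimethylsilyl)methyl member has a barrier of 13.0 kcal/mol and the cyclopropyl member one of 14.1 kcal/mol; the (trimethylsilyl)methyl member's is the lower by 1.1 kcal/mol.

At B3LYP-D3(BJ)/def2-TZVP one finds a barrier of 11.6 kcal/mol for the (trimethylsilyl)methyl member and of 12.1 kcal/mol for the cyclopropyl member: the two lie 0.5 kcal/mol apart, too close to call.

From B3LYP-D3(BJ)/def2-SVP to B3LYP-D3(BJ)/def2-TZVP the (trimethylsilyl)methyl member's barrier moves by -1.4 kcal/mol and the cyclopropyl member's by -2.0 kcal/mol; the cyclopropyl member's barrier less the (trimethylsilyl)methyl member's makes a gap of +1.1 kcal/mol before the change and of +0.5 kcal/mol after, a move of 0.6 kcal/mol.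

Taking the counted pairs of the class together, 315 pairs of 253 reactions, the same change of level moves a barrier by 1.6 kcal/mol in the median and a pair's gap by 0.3 kcal/mol, sizes without sign; eight of ten gaps move by 0.7 kcal/mol or less; among the 144 pairs with a called gap at B3LYP-D3(BJ)/def2-SVP the order is the same at B3LYP-D3(BJ)/def2-TZVP for 123, the other way round for none and too close to call for 21; this pair is one of those counted.

Should a further pair of this class come up, the gap at B3LYP-D3(BJ)/def2-SVP carries over to B3LYP-D3(BJ)/def2-TZVP as it is, within 0.7 kcal/mol in eight cases of ten; the barriers themselves move at least twice as far: 1.6 kcal/mol in the median against 0.3 kcal/mol; these numbers leave aside how near either level comes to the truth.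

With 0.6 kcal/mol, the move of this pair's gap lies within the allowance of 0.7 kcal/mol; and the order that is called at B3LYP-D3(BJ)/def2-SVP cannot be called at B3LYP-D3(BJ)/def2-TZVP.

How often such an estimate holds was counted on some computed cases of the class; for further cases it may hold less often.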